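`CC(=O)[N-:7]/[N+:4](C)=[N:9]/C(F)(F)F.Cl[C:5]#[CH:3]>>CC(=O)[N:7]1[N:4](C)[N:9](C(F)(F)F)[CH:3]=[C:5]1Cl`

`CC(=O)[N-:7]/[N+:4](C)=[N:9]/C(F)F.Cl[C:5]#[CH:3]>>CC(=O)[N:7]1[N:4](C)[N:9](C(F)F)[CH:3]=[C:5]1Cl`

The two reactions shown share their class: either one, taken from left to right as drawn, is a 1,3-dipolar cycloaddition of an azimine to an alkyne.

The single change between the two structures lies in the group on N9: the trifluoromethyl member carries three fluorine atoms on that group's carbon, the difluoromethyl member two fluorine atoms and one hydrogen atom. On the left-hand side of each reaction stand two molecules. One is an open chain of three nitrogen atoms, with an acetyl group on N7, a methyl group on N4 and the varied group on N9; N7 bears a formal negative charge, N4 a formal positive charge, and N4 is double-bonded to N9. The other is an alkyne whose triple bond C3-C5 has chlorine on C5 and hydrogen on C3. On the right-hand side of each reaction stands one molecule, a five-membered ring of N7, N4, N9, C3 and C5 with no formal charges. Two bonds are new in both reactions: N9-C3 forms and N7-C5 forms. N9-N4 drops to a single bond, and C3-C5 drops to a double bond; no bond between labelled atoms is gone. The varied group stands on N9 on both sides, directly on an atom whose bonds change.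

Either member's reaction energy is a difference between the separate, relaxed molecules of the two sides: right-hand side less left-hand side; which member has the lower, that is the more negative, reaction energy is said only for differences above 1.0 kcal/mol; neither the level nor the medium changes: each number is a reaction energy at B3LYP-D3(BJ)/def2-SVP in the gas phase; the same structures, optimised at B3LYP-D3(BJ)/def2-SVP, are used for both kinds of energy, and the harmonic frequencies come from that level; each free energy is that of ideal gases at 1 atm and 298.15 K; two molecules end as one in both reactions: translation and rotation are given up for vibration, a loss of entropy that the free energy counts and the electronic energy does not. The trifluoromethyl member's reaction energy in electronic energy amounts to -65.5 kcal/mol, the difluoromethyl member's to -71.4 kcal/mol: the difluoromethyl member is lower in reaction energy by 5.9 kcal/mol. For the reaction energy in free energy the calculation returns -49.3 kcal/mol for the trifluoromethyl member and -55.3 kcal/mol for the difluoromethyl member: a difference of 6.0 kcal/mol, and the difluoromethyl member lies lower. The difference, the difluoromethyl member's reaction energy less the trifluoromethyl member's, is what a formal exchange would cost or give: the difluoromethyl member's reaction forwards together with the trifluoromethyl member's backwards. As the kind of energy changes, the trifluoromethyl member's reaction energy shifts by +16.2 kcal/mol, the difluoromethyl member's by +16.1 kcal/mol; the difference was -5.9 kcal/mol and becomes -6.0 kcal/mol: a change of 0.1 kcal/mol. For 570 pairs from 377 reactions of the class, the median sizes are 17.1 kcal/mol for the shift of a reaction energy and 0.7 kcal/mol for the change of a difference; in eight pairs out of ten the change stays at 1.3 kcal/mol or less; a lower member can be named in electronic energy in 447 pairs: in free energy the same member is lower in 418, the other in 1, and the call is too close in 28; this pair is part of that count. For one more pair from the class, estimate the difference in free energy by the one in electronic energy; eight times out of ten the two lie within 1.3 kcal/mol; of the 447 ranked pairs the ranking survives in 418; the 0.7 kcal/mol of a difference compares with 17.1 kcal/mol for a reaction energy on its own: at least double; the accuracy of the harmonic treatment is not what these counts test. This pair: a change of 0.1 kcal/mol in the difference, within the 1.3 kcal/mol that covers eight pairs in ten; and the difluoromethyl member keeps the lower reaction energy from electronic energy to free energy.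

How often such an estimate holds was counted on some computed cases of the class; for further cases it may hold less often.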